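Two bonds have to be made in `CC(=O)[N-:5][N+:6](C)=[CH2:7].CC(=O)[C:4]#[CH:9]>>CC(=O)[N:5]1[N:6](C)[CH2:7][CH:9]=[C:4]1C(C)=O`: a new bond C7-C9, from the methylene carbon of one reactant to the hydrogen-bearing end of the triple bond of the other, and a new bond N5-C4, from the negatively charged nitrogen to the end of the triple bond that carries an acetyl group, and no bond has to be broken outright. One reactant is a neutral chain of three reacting atoms, N5, N6 and C7, with formal charges of opposite sign on its two nitrogens. N5 carries an acetyl group and the negative charge; N6 carries a methyl group and the positive charge, and a double bond joins it to the unsubstituted methylene carbon C7. The other reactant is a ketone on a triple bond: C4 is attached to the carbonyl carbon of the acetyl group, and C9 carries a single hydrogen. The product is a neutral molecule with a ring of five atoms. In that ring C7-N6 drops to a single bond, C9-C4 drops to a double bond, C7 is a ring methylene group between N6 and C9, and C4 stands between N5 and C9. For this reaction's class there is a card (the numbers of one class's reactions, counted together), made from 42 reactions that we computed ourselves; as drawn, each is a 1,3-dipolar cycloaddition of an azomethine imine to an alkyne; they all pair an azomethine imine with a terminal alkyne; the card takes, of each reaction, the path that bonds the substituted carbon of the alkyne to the nitrogen end of the dipole. The level is ωB97M-V/def2-TZVP//B3LYP-D3(BJ)/def2-SVP in the gas phase, the energies are electronic, and a barrier counts from the separated molecules. The card's median barrier is 9.9 kcal/mol, and eight of ten of its barriers lie between 4.4 kcal/mol and 13.3 kcal/mol. As an estimate for a member left out, the median of the others has a mean absolute error of 2.7 kcal/mol; for 43% of the members it lies within two kcal/mol. This reaction's own estimate, made without it, is 10.0 kcal/mol. Computed for this reaction itself, the barrier is 8.7 kcal/mol. This barrier lies inside the span in which eight of ten of the card's barriers lie. Estimate and calculation lie 1.3 kcal/mol apart, the estimate too high; on the mean the card errs by 2.7 kcal/mol, so this miss is the smaller. At the saddle point, C7-C9: between 2.05 Å and 2.28 Å in eight of ten of the card's reactions, 2.15 Å by the card's estimate, 2.11 Å in the calculation; N5-C4: between 2.39 Å and 2.62 Å in eight of ten of the card's reactions, 2.50 Å by the card's estimate, 2.56 Å in the calculation.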